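Let us start with what stands on the board. The diene partner is a five-membered carbocycle with two ring double bonds; for the methyl member it is `CC1=CC=CC1`, for the chloro member `ClC1=CC=CC1`. The other partner is the same both times, `[O:1]=[CH:4]C(F)(F)F`, an aldehyde whose carbonyl carbon C4 carries a trifluoromethyl group and is double-bonded to O1. We write the whole change once, for the methyl member: `C[C:9]1=[CH:5][CH:3]=[CH:8]C1.FC(F)(F)[CH:4]=[O:1]>>C[C@@:9]12C[C@@H:8]([CH:3]=[CH:5]1)[O:1][C@H:4]2C(F)(F)F`. Two new bonds appear, C9-C4 forms and C8-O1 forms, and the reacting atoms close a ring of six atoms in an endo arrangement for both members. The group that we vary sits directly on C9, one of the atoms that gains a bond, next to C5 and at the opposite end of the diene from C8.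

What would one say from the drawings alone? The forecaster reasoned that the trifluoromethyl group would make the aldehyde the electron-hungry partner, so that the diene should be the one to supply electrons. It thought that a methyl group on C9 would push electron density into the diene. It reasoned that chlorine would pull density out on balance, and that its lone pairs would give back only weakly. The forecaster judged that the sizes of the two groups would not decide the matter. It therefore expected the methyl member to have the lower barrier. The forecaster thought the gap should stay moderate, since only one group on one of four diene carbons would change.

Before any energy goes on the board we fix our convention: barriers are counted from the separated molecules; unless something else is named they are given in electronic energy, in the gas phase, at ωB97M-V/def2-TZVP//B3LYP-D3(BJ)/def2-SVP. On the order of the two members, the blind forecast that the methyl member would have the lower barrier holds: the barrier in electronic energy above the separated molecules at ωB97M-V/def2-TZVP//B3LYP-D3(BJ)/def2-SVP in the gas phase for the chloro member, 12.4 kcal/mol, is higher than that for the methyl member, 10.5 kcal/mol. Going from one member to the other, the barrier in electronic energy above the separated molecules at ωB97M-V/def2-TZVP//B3LYP-D3(BJ)/def2-SVP in the gas phase of the chloro member lies 1.9 kcal/mol above that of the methyl member. The blind forecast of 2.5 kcal/mol for the gap by which the methyl member would lie below the other, both barriers taken in electronic energy above the separated molecules at ωB97M-V/def2-TZVP//B3LYP-D3(BJ)/def2-SVP in the gas phase, came out 0.6 kcal/mol too large, which counts as a hit.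

Now we look at the two saddle points themselves, and we need one definition: bond orders are Wiberg bond orders in the IAO basis, at B3LYP-D3(BJ)/def2-SVP. We ask about C9-C4, the bond at the substituted carbon, then about C8-O1 at the unsubstituted end, and about how evenly the two change; the optimised structures show that the two members are about the same in the C9-C4 distance, the C8-O1 distance, the mean share of their change in bond order that the two forming bonds have made and the synchronicity, all at the transition state. As for where each saddle point lies along its path, the transition state is central in both members.

Next we ask where the step ends. In the calculation, the reaction energy in electronic energy between the separate, relaxed molecules of the two sides at ωB97M-V/def2-TZVP//B3LYP-D3(BJ)/def2-SVP in the gas phase for the chloro member, -18.5 kcal/mol, is higher than that for the methyl member, -19.9 kcal/mol.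

One more look, this time with the energies taken at the level of the geometries themselves: the barrier in electronic energy above the separated molecules at B3LYP-D3(BJ)/def2-SVP in the gas phase for the chloro member, 8.0 kcal/mol, is higher than that for the methyl member, 6.1 kcal/mol.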